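Good morning, everyone; let us begin with the ring of atoms in which the bonds change, and for that you need the reaction as drawn: `C/[N:7]=[N+:5](\C)[N-:8]c1ccc(Br)cc1.C[C:1]#[CH:3]>>C[N:7]1[N:5](C)[N:8](c2ccc(Br)cc2)[CH:3]=[C:1]1C`. Which atoms make that ring? At the transition state the reacting atoms form a ring of five atoms: N7, N5 and N8 of the nitrogen chain, and C1 and C3 of propyne, `C#CC`.

Now look at the chain in `C/[N:7]=[N+:5](\C)[N-:8]c1ccc(Br)cc1`. N7 carries a methyl group and is drawn with a double bond to N5. N5 carries the second methyl group and a formal plus charge. N8 carries a formal minus charge and the para-bromophenyl group, and a single bond joins it to N5. So N7 and N8 are the two ends of the chain, with N5 in the middle.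

What about the other molecule? In propyne, C1 carries the methyl group, C3 carries the terminal hydrogen, and a triple bond joins the two.

Which ends meet? Read the labels in the product, `C[C:1]1=[CH:3][N:8](c2ccc(Br)cc2)[N:5](C)[N:7]1C`: N7 is bonded to C1, and N8 is bonded to C3. You can say it in words as well: the nitrogen end with the methyl group meets the alkyne carbon with the methyl group, and the nitrogen end with the aryl group meets the terminal carbon. Two bonds form, N7-C1 and N8-C3.

And the bonds already there? N7-N5 drops to a single bond, and C1-C3 goes from a triple bond to a double bond. N5-N8 is drawn single on both sides of the arrow. In the product as drawn, each of the three nitrogens has three single bonds and no formal charge.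

How high is the barrier on the way to that product?

Each number in a solvent rests on single points at the gas-phase geometries, in electronic energy at B3LYP-D3(BJ)/def2-SVP, and is set against the gas phase; the barrier is counted from the complex of the two partners; up to 0.5 kcal/mol counts as about the same. For this step the calculation finds a barrier of 22.7 kcal/mol in the gas phase. For acetonitrile, the conductor-like model lowers the barrier by 0.1 kcal/mol; SMD lowers it by 0.6 kcal/mol: the first counts as about the same as in the gas phase. For toluene, the conductor-like model leaves the barrier unchanged to the tenth of a kcal/mol; SMD lowers it by 0.4 kcal/mol: both count as about the same as in the gas phase. Acetonitrile and toluene leave the barrier about where the other does, 0.1 kcal/mol apart, both in the conductor-like model. The charges are IAO charges. The labelled atoms are the three chain nitrogens N7, N5 and N8 and the two alkyne carbons C1 and C3, and at them N7-C1 and N8-C3 form, N7-N5 drops to a single bond, and C1-C3 goes from a triple bond to a double bond. Signs aside, the labelled atoms bear 0.28 e less charge at the transition state than at the reactant end of the path. Of every 100 steps computed alike whose labelled atoms bear over 0.10 e less charge, signs aside, at the transition state, acetonitrile in the conductor-like model lowers the barrier in 31, leaves it about the same in 35 and raises it in 34: this step is one of the 35 with about the same barrier; in SMD acetonitrile lowers this step's barrier.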